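A: What do these two molecules carry at their reacting atoms, and what becomes of their bonds?

B: Start with the drawing: `[CH:5]#[N+:7][O-:3].C[C:9]1=[CH:1]C1>>C[C@:9]12C[C@H:1]1[CH:5]=[N:7][O:3]2`. On the left, `[CH:5]#[N+:7][O-:3]` has one hydrogen on C5, and C5 is triply bonded to N7, which bears the positive charge, with the negative charge on O3. Beside it, `C[C:9]1=[CH:1]C1` is a three-membered carbon ring with a double bond between C1 and C9: C9 bears a methyl group, C1 bears one hydrogen, and the third ring atom is a methylene group. The step drawn here, read from left to right, is a 1,3-dipolar cycloaddition of a nitrile oxide to an alkene. On the right, `C[C@:9]12C[C@H:1]1[CH:5]=[N:7][O:3]2` is one bicyclic molecule, with no formal charges. C5-C1 is a new bond, and O3-C9 is a new bond. C1-C9 drops to a single bond. C5-N7, a triple bond on the left, is a double bond on the right. A five-membered ring runs through C5, N7, O3, C9 and C1, and it shares C1-C9 with the three-membered ring. The two levels differ in how the energy is computed, not in the structures: the geometries are those of B3LYP-D3(BJ)/def2-SVP; electronic energies in the gas phase are used throughout; reaction energies are differences between the separate, relaxed molecules of the two sides. The reaction energy of this step is -70.3 kcal/mol at M06-2X/def2-TZVP, -74.3 kcal/mol at ωB97M-V/def2-TZVP: the reaction energy shifts by -4.0 kcal/mol. Within the class, over 1,539 counted steps, shifts run from -5.1 kcal/mol to -3.3 kcal/mol in eight cases of ten, with a median of -4.3 kcal/mol; this step is among those counted and lies inside that span. With a further step of this class in hand, its reaction energy at M06-2X/def2-TZVP less 4.3 kcal/mol stands for the one at ωB97M-V/def2-TZVP, usually to within 1.0 kcal/mol, that span's farthest reach from its median; it is the shift's spread that the margin measures: how near either level comes to the true value is another matter. This step by the rule: -70.3 kcal/mol less 4.3 kcal/mol comes to -74.6 kcal/mol; the calculation at ωB97M-V/def2-TZVP has -74.3 kcal/mol, a gap of 0.3 kcal/mol, inside the margin.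

How often such an estimate holds was counted on some computed cases of the class; for further cases it may hold less often.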